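Two structures stand at the start of all four paths. The diene `CS/[CH:5]=[CH:6]/[CH:2]=[CH2:8]` has its sulfur atom, with a methyl group on it, at C5, and the far end of its four-carbon chain is the methylene C8. The alkene `CN(C)C(=O)[CH:7]=[CH2:3]` has the dimethylamide group on C7 and ends in the methylene C3. Whichever way these two meet, a ring of six atoms closes. The whole change reads `CS/[CH:5]=[CH:6]/[CH:2]=[CH2:8].CN(C)C(=O)[CH:7]=[CH2:3]>>CS[C@@H:5]1[CH:6]=[CH:2][CH2:8][CH2:3][C@@H:7]1C(=O)N(C)C` on the endo ortho path.

The paths part in two ways. One is the pair of new bonds: on the ortho paths C8-C3 and C5-C7 form, and on the meta paths C8-C7 and C5-C3 form. The other is a name: each pair of bonds comes as an endo path and as an exo path. The rest of the change is common ground: C2-C6 rises to a double bond, while C8-C2 and C6-C5 drop to a single bond, as does the carbon-carbon double bond of the alkene. The endo ortho path ends at `CS[C@@H]1C=CCC[C@@H]1C(=O)N(C)C`, the exo meta path at `CS[C@H]1C=CC[C@H](C(=O)N(C)C)C1`, the exo ortho path at `CS[C@@H]1C=CCC[C@H]1C(=O)N(C)C` and the endo meta path at `CS[C@H]1C=CC[C@@H](C(=O)N(C)C)C1`.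

What has to be known? How far have the two new bonds come at each transition state? What barrier does each path have? Which of the four can be told apart at all?

How far a bond has come is a matter of bond order, and the bond orders are of Wiberg's kind, in the IAO basis, at B3LYP-D3(BJ)/def2-SVP. Take the endo ortho path: C8-C3 stands at 49% of its change in bond order at the transition state of the endo ortho path, and C5-C7 stands at 22% of its change in bond order. Over both bonds, the two forming bonds have made 35% of their change in bond order on average. Now the other pair of bonds, on the exo meta path: C8-C7 stands at 34% of its change in bond order at the transition state of the exo meta path, and C5-C3 stands at 43% of its change in bond order. Here the two forming bonds have made 38% of their change in bond order on average. Does the exo name alter the picture for the ortho pair? On that path C8-C3 stands at 48% of its change in bond order at the transition state of the exo ortho path, and C5-C7 stands at 24% of its change in bond order. Averaged, the two forming bonds have made 36% of their change in bond order on average. That leaves the endo meta path, where C8-C7 stands at 34% of its change in bond order at the transition state of the endo meta path, and C5-C3 stands at 42% of its change in bond order. For this one, the two forming bonds have made 38% of their change in bond order on average.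

Bond orders say nothing yet about energy, and the energies come next. The level is ωB97M-V/def2-TZVP//B3LYP-D3(BJ)/def2-SVP in the gas phase and the energies are given in electronic energy, unless something else is named; a barrier is counted from the separated molecules. The calculation places the four paths in rising order of the barrier in electronic energy above the separated molecules at ωB97M-V/def2-TZVP//B3LYP-D3(BJ)/def2-SVP in the gas phase: the exo ortho path, 12.9 kcal/mol, and the endo ortho path, 13.3 kcal/mol, about the same; the exo meta path, 15.7 kcal/mol, and the endo meta path, 16.6 kcal/mol, about the same.

Can the two ortho paths be told apart? The barrier in electronic energy above the separated molecules at ωB97M-V/def2-TZVP//B3LYP-D3(BJ)/def2-SVP in the gas phase of the exo ortho path and that of the endo ortho path lie 0.4 kcal/mol apart, which counts as about the same. The exo ortho path and the endo ortho path lie too close to name a winner. And across the fork in bonds? The barrier in electronic energy above the separated molecules at ωB97M-V/def2-TZVP//B3LYP-D3(BJ)/def2-SVP in the gas phase of the exo ortho path lies 2.8 kcal/mol below that of the exo meta path. Then the remaining comparison, with the endo meta path: the barrier in electronic energy above the separated molecules at ωB97M-V/def2-TZVP//B3LYP-D3(BJ)/def2-SVP in the gas phase of the endo meta path lies 3.7 kcal/mol above that of the exo ortho path.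

What separates the transition states themselves? One thing to ask is how evenly the two new bonds have come. In rising order of the synchronicity at the transition state: the endo ortho path, 0.61; the exo ortho path, 0.67; the exo meta path, 0.88, and the endo meta path, 0.90, about the same. Which bond has come further on the ortho paths? At the transition state of the endo ortho path, C5-C7 is less advanced than C8-C3, and at the transition state of the exo ortho path, C8-C3 is further along than C5-C7. Where along the way do the transition states stand? In the calculation, the transition state is early in all four paths. One question remains, the products at the far end of each path. In rising order of the reaction energy in electronic energy between the separate, relaxed molecules of the two sides at ωB97M-V/def2-TZVP//B3LYP-D3(BJ)/def2-SVP in the gas phase: the exo ortho path, -47.0 kcal/mol, and the endo ortho path, -46.8 kcal/mol, and the endo meta path, -46.7 kcal/mol, and the exo meta path, -46.7 kcal/mol, about the same.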